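`C=[N:1]/C=[C:5](/C)[CH:4]=C`

A methyl group and a vinyl group sit on C5, and a methylene group is doubly bonded to N1, in the step drawn as `C=[N:1]/C=[C:5](/C)[CH:4]=C>>C=[N+:1](/C=[C-:5]/C)[CH:4]=C`. This step is classed by the bonds that change in it: a carbon-nitrogen bond forms and a carbon-carbon bond breaks; the other members are steps that start from one molecule, taken from two public data sets and computed anew, that share this pattern. For the class it counts which bonds change and which of them share an atom, nothing else in the molecule; no member has more than 10 non-hydrogen atoms. Apart from the methyl group, the reactant is a neutral open chain of six heavy atoms, along which three double bonds alternate with two single bonds. N1 has two neighbours and carries no formal charge; besides its methylene carbon it holds an unlabelled methine carbon by a single bond. That methine carbon is doubly bonded to C5, so one carbon lies between N1 and C5. C4, the inner carbon of the vinyl group, carries one hydrogen and is joined to C5 by one of the two single bonds of the chain, while the other single bond is the one from N1 to the methine carbon. In the step C5-C4 breaks and C4-N1 forms, so that the vinyl group is attached at the other end of this three-atom unit of N1, methine carbon and C5. New in the product is the C4-N1 bond: N1 now bears three carbon neighbours and a positive formal charge, and C5, with two neighbours left, the methine carbon and the methyl carbon, bears a negative formal charge. The two barriers are taken from the minimum at the reactant end of the path; one level serves throughout, B3LYP-D3(BJ)/def2-SVP, for geometries and harmonic frequencies too; free energies are for an ideal gas at 1 atm, 298.15 K; in this class one molecule passes through the saddle point. From electronic to Gibbs free energy a barrier adds three changes: zero-point energy, thermal enthalpy, and entropy times minus the temperature. This step's barrier: 81.6 kcal/mol in electronic energy, 79.9 kcal/mol in free energy; the correction is -1.7 kcal/mol. -2.0 kcal/mol is the median correction over 250 of the class's steps, and -3.3 kcal/mol to -1.3 kcal/mol holds four in five of them; the step told here lies inside that range. For a further step of the class: its electronic barrier less 2.0 kcal/mol, margin 1.3 kcal/mol: enough in at least four of five counted steps. 81.6 kcal/mol less 2.0 kcal/mol leaves 79.6 kcal/mol; computed: 79.9 kcal/mol; the gap, 0.3 kcal/mol, lies inside the margin.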